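The question is which bonds change in the step `C[C@@H:9]1[CH:2]=[C:7](c2ccc(C#N)cc2)[CH2:3][S:6]1(=O)=O>>C/[CH:9]=[CH:2]\[C:7](c1ccc(C#N)cc1)=[CH2:3].O=[S:6]=O` and how high its barrier stands. S6 carries two oxygens as a sulfonyl group and is bonded to two carbons, C9 and C3. C9 bears a methyl group and one hydrogen and is a stereocentre as drawn. C3 is a plain methylene group with two hydrogens. Next to these two carbons stand the alkene atoms of the reactant: C2, with one hydrogen, is bonded to C9, and C7, which is bonded to C3, bears a phenyl ring with a cyano group para to the point of attachment. S6, C9, C2, C7 and C3 close a five-membered ring, and the drawn reactant is `C[C@@H:9]1[CH:2]=[C:7](c2ccc(C#N)cc2)[CH2:3][S:6]1(=O)=O`. The double bond of this ring lies between C2 and C7, and each sulfur-carbon bond starts one atom away from it.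

The right side of the reaction holds two species, `[CH2:3]=[C:7](/[CH:2]=[CH:9]\C)c1ccc(C#N)cc1` and `O=[S:6]=O`. The second is sulfur dioxide, made up of S6 and its two oxygens. The first holds the four carbons C9, C2, C7 and C3 as an open chain, with the methyl group on C9 and the aryl group on C7. Reading across the arrow, the ring opens on both sides of sulfur: C9-S6 breaks and C3-S6 breaks. The other changes are changes of order among the carbons: C9-C2 rises to a double bond, C7-C3 rises to a double bond, and C2-C7 drops to a single bond. The chain is a diene with C3 as its methylene end and, as drawn, a cis double bond between C9 and C2, with the methyl group and C7 on the same side. C9 is a doubly bonded carbon in the diene, so the stereocentre of the reactant is gone.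

Energies are electronic, at B3LYP-D3(BJ)/def2-SVP; the barrier is counted from the minimum at the reactant end of the path; each number in a solvent rests on single points at the gas-phase geometries and is set against the gas phase; 0.5 kcal/mol or less counts as about the same. The calculation finds a barrier of 23.0 kcal/mol in the gas phase. In the conductor-like model acetonitrile raises the barrier by 1.9 kcal/mol and toluene raises it by 1.1 kcal/mol. In SMD acetonitrile raises the barrier by 2.0 kcal/mol and toluene raises it by 1.0 kcal/mol. The conductor-like model and SMD lie within 0.5 kcal/mol of each other in the barrier, for each solvent. The charges are IAO charges. The labelled atoms are, as drawn, the ring atoms S6, C9, C2, C7 and C3, where C9-S6 breaks, C3-S6 breaks, C9-C2 rises to a double bond, C7-C3 rises to a double bond and C2-C7 drops to a single bond. The labelled atoms bear 0.63 e less charge, whatever its sign, at the transition state than at the reactant end of the path. Of every 100 steps computed alike whose labelled atoms bear over 0.10 e less charge, signs aside, at the transition state, acetonitrile in the conductor-like model lowers the barrier in 31, leaves it about the same in 35 and raises it in 34: this step is one of the 34 with the higher barrier; in SMD acetonitrile raises this step's barrier. On the same geometries the more reliable ωB97M-V/def2-TZVP gives this step a gas-phase barrier of 37.1 kcal/mol.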